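What does this step cost, `CO/[CH:4]=[CH:8]/[CH:3]=[CH:1]/COC/[CH:7]=[CH:5]/OC>>CO[C@@H:4]1[CH:8]=[CH:3][C@@H:1]2COC[C@H:7]2[C@@H:5]1OC`, and how far does that number differ from one level of theory to another?

Start with the bonds, and read them off the labels. Two bonds have to form, C4-C5 and C1-C7. C4-C8, C3-C1 and C5-C7 each drop to a single bond, and C8-C3 rises to a double bond. Now look at what carries those atoms. C4 bears a methoxy group and opens the unit C4, C8, C3, C1. C1 is tied through a methylene group, the chain oxygen and a second methylene group to C7, and C5, the other end of that last double bond, bears the second methoxy group. With C4-C5 and C1-C7 in place, C4, C8, C3, C1, C7 and C5 make a six-membered ring, and C1, C7, the two methylene carbons and the oxygen make a five-membered ring fused to it. C4, C1, C7 and C5 become stereocentres in the product.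

The step drawn here, read from left to right, is an intramolecular Diels-Alder reaction.

That brings us to your question. The saddle point of this step and the minima on both sides were optimised at B3LYP-D3(BJ)/def2-SVP in the gas phase; every other level here is a single point on those structures. What does going to another level do to the barrier of this one saddle point? Which way does each shift go, and by how much? The level is B3LYP-D3(BJ)/def2-SVP in the gas phase and the energies are given in electronic energy, unless something else is named; a barrier is counted from the reactant at its lowest located minimum.

Two other levels stand beside the geometry's own. One keeps the basis set and changes the functional; the other keeps the functional and changes the basis set. Take the changed functional first. In electronic energy in the gas phase, the change from B3LYP-D3(BJ)/def2-SVP to B3LYP/def2-SVP//B3LYP-D3(BJ)/def2-SVP raises the barrier, counted from the reactant at its lowest located minimum, by 8.1 kcal/mol. Now the changed basis set. In electronic energy in the gas phase, the change from B3LYP-D3(BJ)/def2-SVP to B3LYP-D3(BJ)/6-31G(d)//B3LYP-D3(BJ)/def2-SVP moves the barrier, counted from the reactant at its lowest located minimum, by 0.8 kcal/mol, which counts as about the same.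

Those are the shifts; now the barriers themselves. For the saddle point, the calculation arrives at a barrier of 29.9 kcal/mol in electronic energy above the reactant at its lowest located minimum at B3LYP-D3(BJ)/def2-SVP in the gas phase. Next in line stands a barrier of 37.9 kcal/mol in electronic energy above the reactant at its lowest located minimum at B3LYP/def2-SVP//B3LYP-D3(BJ)/def2-SVP in the gas phase. The third entry is a barrier of 29.0 kcal/mol in electronic energy above the reactant at its lowest located minimum at B3LYP-D3(BJ)/6-31G(d)//B3LYP-D3(BJ)/def2-SVP in the gas phase.

And the whole step, with the open chain on one side and the fused rings on the other? Here the computed figure is a -21.1 kcal/mol reaction energy in electronic energy between the separate, relaxed molecules of the two sides at B3LYP-D3(BJ)/def2-SVP in the gas phase. Next in line stands a -15.0 kcal/mol reaction energy in electronic energy between the separate, relaxed molecules of the two sides at B3LYP/def2-SVP//B3LYP-D3(BJ)/def2-SVP in the gas phase. The third entry is a -22.5 kcal/mol reaction energy in electronic energy between the separate, relaxed molecules of the two sides at B3LYP-D3(BJ)/6-31G(d)//B3LYP-D3(BJ)/def2-SVP in the gas phase.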